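The step on the page runs `O=c1o[cH:7][cH:6][cH:3][c:9]1C(F)(F)F.CO[C:8]#[CH:5]>>CO[C:8]1=[CH:5][C@@:9]2(C(F)(F)F)C(=O)O[C@@H:7]1[CH:6]=[CH:3]2`. On the pyrone ring, the trifluoromethyl group sits on C9, right beside the ring carbonyl carbon, and C7 is the ring CH bonded to the ring oxygen. On the alkyne, the methoxy group sits on C8, and C5 is the bare terminal CH. The step drawn here, read from left to right, is a Diels-Alder reaction of a 2-pyrone with an alkyne. Two bonds form, C9-C5 and C7-C8. In the product the methoxy group stays on C8, and C3-C6 rises to a double bond, while C5-C8 drops from a triple to a double bond and C3-C9 and C6-C7 drop to single bonds.

When someone hands me a barrier, I want to know what was counted. How high does the saddle point stand above the starting materials? How far does that height move with the kind of energy quoted? Where does the count begin?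

To fix the ground rules, what follows is electronic energy at ωB97M-V/def2-TZVP on geometries from B3LYP-D3(BJ)/def2-SVP in the gas phase wherever nothing else is named, with each barrier counted from the separated molecules. The starting figure is a barrier in electronic energy above the separated molecules at ωB97M-V/def2-TZVP//B3LYP-D3(BJ)/def2-SVP in the gas phase that comes to 20.8 kcal/mol. Next in line comes a barrier in electronic energy with zero-point energy above the separated molecules at ωB97M-V/def2-TZVP//B3LYP-D3(BJ)/def2-SVP in the gas phase that comes to 21.4 kcal/mol. Enthalpy brings a barrier in enthalpy above the separated molecules at ωB97M-V/def2-TZVP//B3LYP-D3(BJ)/def2-SVP in the gas phase that comes to 20.9 kcal/mol. For the free energy, the calculation has a barrier in free energy (harmonic, 1 atm) above the separated molecules at ωB97M-V/def2-TZVP//B3LYP-D3(BJ)/def2-SVP in the gas phase that comes to 34.4 kcal/mol. A different handling of the low modes brings a barrier in free energy (low modes after Grimme, 1 atm) above the separated molecules at ωB97M-V/def2-TZVP//B3LYP-D3(BJ)/def2-SVP in the gas phase that comes to 34.8 kcal/mol.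

The standard state is the fixed concentration of each dissolved species to which a free energy refers. On that reference, the count stands at a barrier in free energy (harmonic, 1 M) above the separated molecules at ωB97M-V/def2-TZVP//B3LYP-D3(BJ)/def2-SVP in the gas phase that comes to 32.5 kcal/mol. Beside it stands a barrier in free energy (low modes after Grimme, 1 M) above the separated molecules at ωB97M-V/def2-TZVP//B3LYP-D3(BJ)/def2-SVP in the gas phase that comes to 32.9 kcal/mol.

Every figure so far starts from the separated molecules. The two molecules can also sit together as a complex at the reactant end of the path, and that minimum is a starting point of its own. From there the calculation has a barrier in electronic energy above the complex of the two partners at ωB97M-V/def2-TZVP//B3LYP-D3(BJ)/def2-SVP in the gas phase that comes to 27.2 kcal/mol. Its free-energy counterpart is a barrier in free energy (low modes after Grimme, 1 atm) above the complex of the two partners at ωB97M-V/def2-TZVP//B3LYP-D3(BJ)/def2-SVP in the gas phase that comes to 28.7 kcal/mol.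

How far apart do the two zeros lie? Counted from the complex of the two partners the barrier in electronic energy at B3LYP-D3(BJ)/def2-SVP in the gas phase is 8.5 kcal/mol higher than counted from the separated molecules. One caution: in a basis of this size each partner borrows the other's basis functions once the two are close, which lowers the complex and the transition state by a few kcal/mol against the separated molecules (basis-set superposition).

Now for where the step leads, which is `COC1=C[C@]2(C(F)(F)F)C=C[C@H]1OC2=O`. The step shows a reaction energy of -39.3 kcal/mol in electronic energy between the minima at the two ends of the path at B3LYP-D3(BJ)/def2-SVP in the gas phase. The path shows a reaction energy of -44.3 kcal/mol in electronic energy between the minima at the two ends of the path at ωB97M-V/def2-TZVP//B3LYP-D3(BJ)/def2-SVP in the gas phase.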